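What has to be made and broken in this step, `CC(C)[C:9](C)=[C:5]=O.C[CH:2]=[O:3]>>CC(C)[C@@:9]1(C)[C:5](=O)[O:3][C@@H:2]1C`?

Two bonds have to form, C9-C2 and C5-O3, and two others drop to a single bond, C9-C5 and C2-O3. The step drawn here, read from left to right, is a [2+2] cycloaddition of a ketene with a carbonyl compound to a beta-lactone. Take the two molecules one at a time. The ketene is `CC(C)[C:9](C)=[C:5]=O`. Its C5 is the middle carbon of the ketene unit: it carries a double bond to C9 on one side and a double bond to its own oxygen on the other, and it bears no hydrogen. C9, at the carbon end of that unit, bears a methyl group and an isopropyl group, and it has no hydrogen either. The carbonyl compound is `C[CH:2]=[O:3]`, acetaldehyde. Its C2 bears a methyl group and one hydrogen and is double-bonded to O3, and O3 has no other partner.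

Now pair the labelled atoms across the two molecules. The new bond C9-C2 links carbon to carbon, from the substituted end of the ketene to the carbonyl carbon of the aldehyde. The new bond C5-O3 links the middle carbon of the ketene to the aldehyde oxygen. The double bond from C5 to its own oxygen is absent from the list of changing bonds.

What is new in `CC(C)[C@@:9]1(C)[C:5](=O)[O:3][C@@H:2]1C` is a four-membered ring of C9, C5, O3 and C2. C5 is now a lactone carbonyl carbon, O3 is the ring oxygen, and C9 is a quaternary ring carbon. C2 bears its methyl group and hydrogen in the ring, and the product is drawn with a defined configuration at both C9 and C2.

Counted from the separated molecules; in this class two molecules meet at the saddle point; all at B3LYP-D3(BJ)/def2-SVP in the gas phase, the geometries and harmonic frequencies too. The energy that vibrations keep at absolute zero, the zero-point energy, differs between starting point and saddle point: that difference is added. 21.5 kcal/mol in electronic energy, 23.2 kcal/mol with zero-point energy: a correction of +1.7 kcal/mol. 380 reactions counted for the class: a median correction of +1.6 kcal/mol, four in five between +1.2 kcal/mol and +1.9 kcal/mol. What to try on a further reaction of the class: add 1.6 kcal/mol, allow a margin of 0.4 kcal/mol; at least four cases in five stayed inside that. 21.5 kcal/mol plus 1.6 kcal/mol makes 23.1 kcal/mol; computed: 23.2 kcal/mol; the gap, 0.1 kcal/mol, lies inside the margin.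

How often such an estimate holds was counted on some computed cases of the class; for further cases it may hold less often.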